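The forecaster thought at once of an elimination at a single carbon. In `[CH3:7][CH2:9][N:6](O)C(N)=O` the carbon C9 carries the nitrogen N6, the methyl carbon C7 and the hydrogen H9. The products are `[H]/[C-]=[N+](\O)C(N)=O` and methane, `C`. The whole change, with labels, is `NC(=O)[N:6](O)[CH2:9][CH3:7]>>[H]/[C-:9]=[N+:6](\O)C(N)=O.[CH4:7]`.

Which bonds must change? C9-C7 breaks. C9-H9 breaks. C7-H9 forms, and that makes the methane. The three reacting atoms C9, C7 and H9 make up a ring of three atoms at the transition state. N6 keeps its hydroxyl group and its carbamoyl group on both sides of the arrow.

How high did the forecaster set the barrier? The forecaster reasoned that C9 would be left with only two partners once methane had gone. It expected the lone pair on N6 to come to the aid of that carbon. The forecaster argued that the hydroxyl and carbamoyl groups would draw on the same nitrogen, so that this aid should be limited. It reasoned further that two strong bonds would have to be given up before the new bonds could pay anything back. The forecaster concluded that the barrier should lie among the costliest of elementary steps.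

Where on the path did the forecaster put the saddle point? The forecaster expected a late one. It pictured the methyl group as mostly gone from C9 by then. The migrating hydrogen was expected to be roughly midway between the two carbons, with its distance from C9 expected to be noticeably stretched.

What does the geometry look like? The path starts with C9-C7 at 1.53 Å at the reactant end of the path and C9-H9 at 1.10 Å. At the saddle point the calculation gives 1.40 Å for C7-H9 and 1.20 Å for C9-H9 and 2.15 Å for C9-C7 at the transition state. For the two bonds to the hydrogen, C9-H9 at the transition state, 1.20 Å, is shorter than C7-H9, 1.40 Å. At the far end methane is complete, with C7-H9 at 1.10 Å at the product end of the path. On the course of the path, the path runs in one stage.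

How far have the bonds changed at the saddle point? A convention comes in here: bond orders are Wiberg bond orders in the IAO basis and charges are IAO charges, at B3LYP-D3(BJ)/def2-SVP. The calculation finds a C9-C7 bond order of 0.55 at the transition state and a C9-H9 bond order of 0.61, and for the new bond it finds a C7-H9 bond order of 0.32. Over the set, the three forming and breaking bonds have made 38% of their change in bond order on average. The link to nitrogen shows a C9-N6 bond order of 1.27.

Where does the charge sit? The calculation puts -0.12 e on C9 at the reactant end of the path and -0.30 e on C9 at the transition state. The migrating hydrogen carries 0.20 e on H9, and the methyl carbon -0.47 e on C7.

What does all this cost? For the energies, energies are given in electronic energy at ωB97M-V/def2-TZVP//B3LYP-D3(BJ)/def2-SVP in the gas phase, unless something else is named, and a barrier is counted from the minimum at the reactant end of the path. The calculation gives a barrier of 78.1 kcal/mol in electronic energy above the minimum at the reactant end of the path at ωB97M-V/def2-TZVP//B3LYP-D3(BJ)/def2-SVP in the gas phase. For the step from end to end it gives a reaction energy of 46.5 kcal/mol in electronic energy between the minima at the two ends of the path at ωB97M-V/def2-TZVP//B3LYP-D3(BJ)/def2-SVP in the gas phase.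

Now the verdicts, item by item. On the height of the climb, the blind forecast of 85.0 kcal/mol for the barrier in electronic energy above the minimum at the reactant end of the path at ωB97M-V/def2-TZVP//B3LYP-D3(BJ)/def2-SVP in the gas phase came out 6.9 kcal/mol too high. On the place of the saddle point along the path, the blind forecast that the transition state would be late does not hold: the saddle point is early. On the bond from C9 to the methyl carbon, the blind forecast of 2.20 Å for C9-C7 at the transition state came out 0.05 Å too long, which counts as a hit. On the bond from C9 to the migrating hydrogen, the forecast of 1.45 Å for C9-H9 came out 0.25 Å too long.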